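What did the forecaster have in hand, and what was missing? It had the drawn structures, the list of bonds that change, the level and the medium. It had no length, no bond order, no charge and no energy from the calculation.

The structures themselves say this. The reactant `N[N:7]([CH2:9][OH:6])C(=O)O` carries a hydroxymethyl group on N7, next to an amino group and a carboxylic acid group on the same nitrogen. In the products, `[H]/[C-:9]=[N+:7](\N)C(=O)O` and `[OH2:6]`, water has gone. O6-H9 forms, C9-H9 breaks and C9-O6 breaks. Both leaving pieces come off the same carbon, C9, and the three reacting atoms C9, H9 and O6 make a ring of three at the transition state. C9 is left with a formal negative charge and N7 with a formal positive one.

How did the forecaster get from there to its guesses? The forecaster reasoned that losing water from a single carbon should be costly, since the carbon left behind would be short of electrons. It thought that the lone pair on N7 would ease this, and that the acid group on N7 would take part of that help away. The forecaster judged that the barrier should therefore lie above that of ordinary polar steps yet below that of an unassisted case. The forecaster held that the step would run steeply against the energy, so it expected a late transition state. It pictured the carbon-oxygen bond as largely gone there, and it expected the new oxygen-hydrogen bond to be well along.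

What has to be known first? The geometry of the three-membered ring. The calculation gives O6-H9 at 1.26 Å and C9-H9 at 1.24 Å and C9-O6 at 2.09 Å at the transition state. For reference, the starting structure has C9-O6 at 1.40 Å at the reactant end of the path and C9-H9 at 1.10 Å, and the water that departs shows O6-H9 at 0.98 Å at the product end of the path.

Lengths alone do not say how far a bond has changed, and a second measure is needed. A word on definitions: the charges are IAO charges and the bond orders are of Wiberg's kind, in the IAO basis, at B3LYP-D3(BJ)/def2-SVP. By this measure the calculation gives an O6-H9 bond order of 0.34 at the transition state and a C9-N7 bond order of 1.35. For the two bonds that C9 gives up, the bond order of C9-H9 at the transition state, 0.57, and that of C9-O6, 0.52, are about the same. Expressed as progress, C9-O6 has made 51% of its change in bond order at the transition state, and on average the three forming and breaking bonds stand at 45% of their change in bond order. For the two bonds to the moving hydrogen, at the transition state, C9-H9 and O6-H9 are about equally far along. As to the course of the whole event, along the path the bonds change in one stage.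

Where does the charge sit while this happens? The calculation finds C9 with a charge of 0.06 e at the reactant end of the path and C9 with a charge of -0.15 e at the transition state. The oxygen has O6 with a charge of -0.53 e at the reactant end of the path and O6 with a charge of -0.68 e at the transition state. The migrating hydrogen has H9 with a charge of 0.12 e at the reactant end of the path and H9 with a charge of 0.28 e at the transition state.

Now the energy can be asked for, and the convention must be fixed beforehand: the level is ωB97M-V/def2-TZVP//B3LYP-D3(BJ)/def2-SVP in the gas phase and the energies are given in electronic energy, unless something else is named; a barrier is counted from the minimum at the reactant end of the path. The calculation gives a 73.7 kcal/mol barrier in electronic energy above the minimum at the reactant end of the path at ωB97M-V/def2-TZVP//B3LYP-D3(BJ)/def2-SVP in the gas phase. For the step as a whole it gives a reaction energy of 56.2 kcal/mol in electronic energy between the minima at the two ends of the path at ωB97M-V/def2-TZVP//B3LYP-D3(BJ)/def2-SVP in the gas phase.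

That leaves the guesses, taken one at a time. On the new bond to hydrogen: the blind forecast of 1.25 Å for O6-H9 at the transition state came out 0.01 Å too short, which counts as a hit. On the bond from carbon to the leaving oxygen: the forecast of 1.95 Å for C9-O6 came out 0.14 Å too short, which counts as a hit. On the place of the saddle point along the path: the blind forecast that the transition state would be late does not hold: this is a central transition state. On the height of the climb: the blind forecast of 60.0 kcal/mol for the barrier in electronic energy above the minimum at the reactant end of the path at ωB97M-V/def2-TZVP//B3LYP-D3(BJ)/def2-SVP in the gas phase came out 13.7 kcal/mol too low.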